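`[CH2:7]=[O+:5][O-:8].CC(C)(C)[CH:3]=[CH2:6]>>CC(C)(C)[CH:3]1[CH2:7][O:5][O:8][CH2:6]1`

`[CH2:7]=[O+:5][O-:8].COc1cccc([CH:3]=[CH2:6])c1>>COc1cccc([CH:3]2[CH2:7][O:5][O:8][CH2:6]2)c1`

Taken from left to right as drawn, the one reaction is a 1,3-dipolar cycloaddition of a carbonyl oxide to an alkene and so is the other.

The single change between the two structures is the group on C3: a tert-butyl group in the tert-butyl member, a 3-methoxyphenyl group in the 3-methoxyphenyl member. On the left-hand side of each reaction stand two molecules. One is the carbonyl oxide, in which O5 bears a formal positive charge and O8 a formal negative charge, with O5 double-bonded to C7 and singly bonded to O8. The other is the alkene, with C3 double-bonded to the methylene carbon C6. The right-hand side of each reaction is one molecule with no formal charges. That molecule holds a five-membered ring. Its ring atoms run C3, C7, O5, O8, C6 and back to C3. For both members, C7-C3 and O8-C6 are new bonds, C7-O5 drops to a single bond, and C3-C6 drops to a single bond; no bond breaks. The changed group is bonded directly to C3 on both sides, an atom whose bonds change: on the left at one end of the alkene double bond, on the right on a ring carbon. In the 3-methoxyphenyl member, the methoxy group lies further off, on the benzene ring, meta to the carbon bonded to C3.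

Neither the level nor the medium changes: each number is a reaction energy at B3LYP-D3(BJ)/def2-SVP in the gas phase; which member has the lower, that is the more negative, reaction energy is said only for differences above 1.0 kcal/mol; right-hand side less left-hand side, taken between the separate, relaxed molecules of the two sides: that is either member's reaction energy; the structures of reactants and products were optimised once, at B3LYP-D3(BJ)/def2-SVP, and their harmonic frequencies come from that level too; free energy is meant at 298.15 K, with each molecule as an ideal gas at 1 atm; both reactions join two molecules into one; the entropy lost with the free motion of two molecules enters only the free energy, with a plus sign.

The reaction energies in electronic energy are -66.7 kcal/mol (the tert-butyl member) and -65.4 kcal/mol (the 3-methoxyphenyl member), so that the tert-butyl member lies 1.3 kcal/mol lower.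

The tert-butyl member has a reaction energy of -48.4 kcal/mol in free energy, the 3-methoxyphenyl member one of -47.1 kcal/mol, so that the tert-butyl member lies 1.3 kcal/mol lower.

On paper, the 3-methoxyphenyl member's reaction forwards and the tert-butyl member's backwards add up to an exchange, whose energy is the 3-methoxyphenyl member's reaction energy less the tert-butyl member's.

The tert-butyl member's reaction energy shifts by +18.3 kcal/mol between electronic energy and free energy; the 3-methoxyphenyl member's shifts by +18.3 kcal/mol: the difference stays at +1.3 kcal/mol, the same to the tenth.

The count for this class covers 196 pairs built from 175 reactions: this change of the kind of energy shifts a reaction energy by 17.9 kcal/mol and the difference within a pair by 0.4 kcal/mol, median sizes; in eight pairs out of ten the difference changes by at most 0.8 kcal/mol; a lower member is named in electronic energy in 136 pairs; in free energy that member stays lower in 121, gives way in none, and the call is too close in 15; that count includes this pair.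

In the case of one more pair from this class, take the difference as it stands in electronic energy and use that value in free energy: eight pairs out of ten stay within 0.8 kcal/mol; in 121 of the 136 ranked pairs the lower member stays the same; for a single reaction energy the median shift is 17.9 kcal/mol, two times the difference's 0.4 kcal/mol or more; the 0.8 kcal/mol reflects how the differences scatter, not how accurate the harmonic treatment is.

In this pair the difference is the same to the tenth at both settings, within the rule's 0.8 kcal/mol; and the tert-butyl member keeps the lower reaction energy from electronic energy to free energy.

How often such an estimate holds was counted on some computed cases of the class; for further cases it may hold less often.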